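`[CH:1]#[N+:8][S-:3].[CH2:6]=[O:4]`

Student: What can I read off this step from its structures alone, and how far is its reaction energy corrected?

Tutor: Hydrogen is the only group on the two reacting carbons, one on C1 and two on C6, as the drawing has it: `[CH:1]#[N+:8][S-:3].[CH2:6]=[O:4]>>[CH:1]1=[N:8][S:3][O:4][CH2:6]1`. The step drawn here, read from left to right, is a 1,3-dipolar cycloaddition of a nitrile sulfide to a carbonyl group. This way round is one of two ways in which these two partners could add; calculation alone does not settle which way such partners take in an experiment. On the left stands the nitrile sulfide `[CH:1]#[N+:8][S-:3]`, with C1 at one end and S3 at the other, a formal positive charge on N8 and a formal negative charge on S3. Its partner is formaldehyde, `[CH2:6]=[O:4]`, whose double bond joins C6 to O4. On the right stands one molecule, `[CH:1]1=[N:8][S:3][O:4][CH2:6]1`, with a five-membered ring and no formal charge. Two bonds are new on the product side. C1-C6 forms between the two carbons, and S3-O4 forms between sulfur and oxygen. C6-O4 drops to a single bond. C1-N8 is drawn triple on the left and double on the right.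

Everything here is at B3LYP-D3(BJ)/def2-SVP in the gas phase, the geometries and harmonic frequencies too; in this class two molecules become one; a reaction energy here is the product side's energy less the reactant side's, taken between the separate, relaxed molecules of the two sides; each species counts as an ideal gas at 1 atm, 298.15 K. This step's reaction energy: -21.7 kcal/mol in electronic energy, -6.5 kcal/mol in free energy; the correction is +15.2 kcal/mol. By itself the entropy term is +11.9 kcal/mol: of two molecules' translation and rotation only one molecule's is left in the product; the rest of the correction, +3.3 kcal/mol, is zero-point energy and thermal enthalpy. Across all classes, over 22,021 computed steps in which two molecules become one (none larger than 28 non-hydrogen atoms), the corrections centre on a median of +18.1 kcal/mol, with four in five between +16.1 kcal/mol and +19.7 kcal/mol; for a similar step of a class not counted here: add 18.1 kcal/mol to its electronic reaction energy; margin 2.0 kcal/mol. That margin comes from the classes counted, most of them cycloadditions, and does not hold for every class: many steps that join two molecules add only about 15 kcal/mol. Within the class, over 63 counted steps, the correction has its median at +17.1 kcal/mol; +15.7 kcal/mol to +18.1 kcal/mol holds four of five; this step's own correction lies under that range. The reaction energy in free energy of a further step of this class is estimated by its electronic reaction energy plus 17.1 kcal/mol, the margin being 1.4 kcal/mol (how far that range reaches from its median); a margin here is on the correction alone, not on the reaction energy's own accuracy. Here the rule by the count of molecules yields -3.6 kcal/mol and the calculation -6.5 kcal/mol: a gap of 2.9 kcal/mol, outside that rule's margin of 2.0 kcal/mol. The class's rule yields -21.7 kcal/mol plus 17.1 kcal/mol, that is -4.6 kcal/mol, and leaves 1.9 kcal/mol to the computed -6.5 kcal/mol: outside the class's margin of 1.4 kcal/mol; the nearer estimate is the class's. B3LYP-D3(BJ)/def2-SVP puts this step's electronic reaction energy too high: on the same geometries ωB97M-V/def2-TZVP gives -32.3 kcal/mol.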